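The trimethylsilyl member: `C[Si](C)(C)[C-:2]([CH:6]=[CH2:3])[N+:4](C)=[CH2:8]>>C[Si](C)(C)[C:2]1=[CH:6][CH2:3][CH2:8][N:4]1C`. The phenyl member: `C[N+:4]([C-:2](c1ccccc1)[CH:6]=[CH2:3])=[CH2:8]>>C[N:4]1[C:2](c2ccccc2)=[CH:6][CH2:3][CH2:8]1`. The two reactions drawn here belong to one class: read from left to right, each is a 1,5-electrocyclisation of a C-vinyl azomethine ylide.

The single change between the two: the group on C2 is trimethylsilyl in the trimethylsilyl member and phenyl in the phenyl member, and the rest is drawn alike. Each reactant is an open chain of five atoms, running C8, N4, C2, C6, C3. The methylene end C8 is double-bonded to N4, which carries a methyl group and the formal plus charge. C2 carries the formal minus charge and the changed group, and the vinyl group C6-C3 hangs on it. In both reactions C8-C3 forms, joining the two ends of the chain, and no bond breaks as drawn. N4-C8 drops to a single bond, C6-C3 drops to a single bond, and C2-C6 rises to a double bond. The changed group stands on C2, the middle atom of the chain, two bonds from C3 and two from C8. No bond to C2 forms or breaks. Each product is a neutral five-membered ring with one nitrogen in it, a dihydropyrrole. N4 keeps its methyl group, and C2 keeps the changed group.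

The level B3LYP-D3(BJ)/def2-SVP and the gas phase hold for every barrier here; the geometries come from B3LYP-D3(BJ)/def2-SVP for both kinds of energy, the harmonic frequencies from the same level; the zero of both barriers is the reactant at its lowest located minimum; two barriers that lie 1.0 kcal/mol or less apart count as too close to call; a zero-point-corrected energy holds the electronic energy and the zero-point energy of the harmonic vibrations. The barriers in electronic energy are 9.2 kcal/mol for the trimethylsilyl member and 10.5 kcal/mol for the phenyl member; the trimethylsilyl member's is the lower by 1.3 kcal/mol. In the zero-point-corrected energy, the trimethylsilyl member has a barrier of 8.4 kcal/mol and the phenyl member one of 10.3 kcal/mol; between the two lies a gap of 1.9 kcal/mol, the trimethylsilyl member being the lower. From electronic energy to the zero-point-corrected energy the trimethylsilyl member's barrier moves by -0.8 kcal/mol and the phenyl member's by -0.2 kcal/mol; the gap, the phenyl member's barrier less the trimethylsilyl member's, goes from +1.3 kcal/mol to +1.9 kcal/mol: a move of 0.6 kcal/mol. For the 123 pairs counted in this class, which 79 reactions make up, a gap moves by 0.1 kcal/mol in the median where a barrier moves by 0.2 kcal/mol (sizes alone), and by 0.3 kcal/mol or less in eight pairs of ten; where the gap is called in electronic energy, in 61 pairs, the order holds in the zero-point-corrected energy in 61, turns in none and is too close to call in none; this pair is one of those counted. As for a further pair of this class, take the gap in electronic energy as the estimate of the gap in the zero-point-corrected energy, usually to within 0.3 kcal/mol; against a gap's 0.1 kcal/mol, a barrier's own median move is 0.2 kcal/mol: twice as much or more; what is counted is how the change of the kind of energy carries through a pair, not the error of the harmonic treatment. This pair's gap moves by 0.6 kcal/mol, beyond the 0.3 kcal/mol that eight of ten keep; the trimethylsilyl member has the lower barrier in electronic energy and in the zero-point-corrected energy alike: the order holds.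

How often such an estimate holds was counted on some computed cases of the class; for further cases it may hold less often.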